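`O=[CH:9][CH2:5]O` and `C[C:6](O)=[O:2]` are the starting structures of the first reaction, and `N[CH:4]=O` and `N[N:8]=[O:11]` are those of the second reaction. I read any drawing group by group, and these are small enough to read atom by atom. Glycolaldehyde is a two-carbon building block: the aldehyde carbon C9 carries a hydrogen and a double bond to oxygen, and it is joined to C5, a methylene carbon with a hydroxyl group on it. Acetic acid has a methyl group on the carboxyl carbon C6, which also carries a hydroxyl group and a double bond to the oxygen O2. Formamide is the plain amide of formic acid: the carbonyl carbon C4 carries an amino group, a double bond to oxygen and the hydrogen H4. The other starting structure of the second reaction is a nitroso group on an amino group: the nitrogen N8 is joined to that amino group and has a double bond to the oxygen O11.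

The first reaction ends at `C[C:6](O)([O:2][CH:9]=O)[CH2:5]O`. Read the labels across and the two-carbon unit of glycolaldehyde is gone: C5-C9 breaks. C5 now hangs on the old acid carbon: C5-C6 forms, and the hydroxyl group on C5 comes along unchanged. The aldehyde carbon gets a new neighbour in the carbonyl oxygen of the acid: C9-O2 forms. C6-O2 drops to a single bond, which leaves O2 as a bridge between C6 and C9. What is there at the end that was not there at the start? A formate ester: C9 keeps its hydrogen and its double bond to oxygen, and its remaining bond runs to O2. C6 has become a carbon with four single bonds, to the methyl group, the hydroxyl group, C5 and O2. The carboxyl group and the aldehyde group have both disappeared from the drawing.

The second reaction ends at `N[NH:8][O:11][C:4](N)=O`. Here a hydrogen travels: C4-H4 breaks and N8-H4 forms. C4-O11 forms as well, and N8-O11 drops to a single bond. O11 is now the bridge, between N8 and C4. C4 keeps its amino group and its double bond to oxygen. N8 keeps its amino group and now carries the former H4. The nitroso group has disappeared, and in its place runs a chain of nitrogen, nitrogen, oxygen and carbon, capped by the carbonyl group of the old amide.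

Around glycolaldehyde and acetic acid the reacting atoms form a ring of four atoms at the transition state: C5, C6, O2 and C9. Formamide and the nitroso compound do likewise, with C4, H4, N8 and O11 in the ring.

Side by side, the drawings share a plan. In each, a double bond to oxygen opens to a single bond, that oxygen ends up as a bridge, and something shifts from a carbonyl carbon to the atom at the other end of the opened double bond. What shifts is where they part. In the first reaction a carbon makes the trip with its hydroxyl group, and in the second reaction a hydrogen does. The hydrogens of the first reaction stay on the atoms that carry them at the start: the methyl group, the methylene carbon, the aldehyde carbon and the hydroxyl groups. The hydrogens of the second reaction sit on the amino groups and on the amide carbon, and that last one moves. The first reaction is built from carbon, oxygen and hydrogen, and the second reaction has nitrogen in three places. Line up the changing bonds of the two drawings, and one or more of the bonds that form or break in the second reaction end at a hydrogen atom, in the first reaction none does; both start from two molecules and end as one; the two are paired because their electronic barriers lie within 5.0 kcal/mol, their heavy atoms within three, they share no molecule and are not of one class.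

Each barrier is counted from the separated molecules; all stand at ωB97M-V/def2-TZVP on geometries from B3LYP-D3(BJ)/def2-SVP in the gas phase. Temperature 298.15 K; zero-point and thermal terms from a frequency calculation at B3LYP-D3(BJ)/def2-SVP. From electronic energy to free energy, the first reaction's barrier in kcal/mol reads 67.5 (electronic energy), 68.5 (zero-point energy added), 67.5 (enthalpy), 81.8 (free energy, harmonic, 1 atm), 79.8 (free energy, low modes after Grimme, 1 M). The second reaction's barrier in kcal/mol: electronic energy 69.7; with zero-point energy 69.5; enthalpy 68.0; free energy (harmonic, 1 atm) 81.7; free energy (low modes after Grimme, 1 M) 79.9. At 298.15 K a move of the standard state from 1 atm to 1 M takes 1.9 kcal/mol (RT ln 24.46) off both free-energy barriers: two molecules become one saddle point in each reaction. What is left of the last step once the standard state is set aside, about -0.1 in the first reaction and about 0.0 kcal/mol in the second, is the low modes' treatment after Grimme.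

In electronic energy the second reaction's barrier is the higher by 2.2 kcal/mol; in free energy (low modes after Grimme, 1 M) the two lie within 1.0 kcal/mol of each other: the gap has closed to within that mark. Zero-point energy gives +1.2, the step to enthalpy +0.5, the step to free energy +0.6 and the last step -0.2 kcal/mol to the first reaction's barrier less the second's: in sum +2.1 kcal/mol, from -2.2 kcal/mol in electronic energy to -0.1 kcal/mol in free energy (low modes after Grimme, 1 M); a plus raises the first reaction's barrier against the second's. The largest of the four parts is that of zero-point energy; that step leads in 57 of every 100 pairs of this kind (a hydrogen at the changing bonds in one reaction alone; both from two molecules to one) chosen as this one is, computed alike, in which one step leads at all. Adding zero-point energy moves the second reaction's barrier by -0.2 and the first reaction's by +1.0 kcal/mol: the second reaction's step is the lower.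

C4-H4 sits on formamide, between the carbonyl carbon and the hydrogen that the amide carries on that carbon. Counted off the drawings, the first reaction has eight bonds to hydrogen at its start and the second five. Above 2,500 cm-1 the first reaction has eight modes in the two separate molecules and eight at the saddle point, the second five and four; in both the first count equals the number of bonds to hydrogen atoms; C4-H4, the one bond to hydrogen that breaks in the second reaction, stands beside one such mode that is missing at its saddle point; the first reaction has no bond to hydrogen that breaks and keeps every such mode. The modes above 2,500 cm-1 move the first reaction's barrier by +0.2 and the second's by -5.3 kcal/mol: the second reaction's part is the lower; all other modes together move the first's by +0.8 and the second's by +5.1 kcal/mol. In the second reaction all other modes together give back about what the modes above 2,500 cm-1 take. As in 67 of 100 pairs of this kind, the reaction with a hydrogen among the atoms whose bonds form or break has the lower zero-point step; this share is counted over all pairs of the kind, and asks only which zero-point step is the lower.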